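The question is how far the barrier of the step `C[S@@:6](=[O:7])[C:1](C)(C)[CH2:8]C1CC1>>C[S:6][OH:7].C[C:1](C)=[CH:8]C1CC1` differs from level to level when the same optimised structures serve every level.

The sulfur S6 carries a methyl group and the oxygen O7, drawn doubly bonded to it, and S6 is bonded to C1. C1 bears two methyl groups besides S6 and C8. Next to it, C8 is a methylene carbon: it holds H8 and a ring of three carbons. Read along the chain, O7, S6, C1, C8 and H8 form a line, and its two ends are the atoms that meet. Between the two sides of the drawing, H8-O7 forms, H8-C8 breaks and C1-S6 breaks, all in the same step, and C8-C1 rises to a double bond while S6-O7 drops to a single bond. The right side holds two molecules: `C[S:6][OH:7]`, with the former H8 now on O7 and the methyl group still on S6, and `C[C:1](C)=[CH:8]C1CC1`, with the ring of three carbons still on C8. The step drawn here, read from left to right, is a sulfoxide syn elimination.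

The saddle point and the minima on both sides were optimised at B3LYP-D3(BJ)/def2-SVP in the gas phase, and every other level here is a single point on those structures. Three things remain open. How far from this reference does each other level put the barrier, and in which direction? What does each level give for the barrier itself? What does each give for the two products against the reactant? The level is B3LYP-D3(BJ)/def2-SVP in the gas phase, the energies are given in electronic energy and a barrier is counted from the reactant at its lowest located minimum, unless something else is named.

The shifts come ahead of the barriers. One level differs from the reference in its basis set alone. For that one, with B3LYP-D3(BJ)/def2-SVP as the reference, B3LYP-D3(BJ)/6-31G(d)//B3LYP-D3(BJ)/def2-SVP gives a barrier, counted from the reactant at its lowest located minimum, that is 3.3 kcal/mol higher, in electronic energy in the gas phase. Three levels remain, each with another functional and another basis set. Among them, with B3LYP-D3(BJ)/def2-SVP as the reference, M06-2X/6-311+G(d,p)//B3LYP-D3(BJ)/def2-SVP gives a barrier, counted from the reactant at its lowest located minimum, that is 7.5 kcal/mol higher, in electronic energy in the gas phase. On the same structures, with B3LYP-D3(BJ)/def2-SVP as the reference, ωB97M-V/def2-TZVP//B3LYP-D3(BJ)/def2-SVP gives a barrier, counted from the reactant at its lowest located minimum, that is 12.9 kcal/mol higher, in electronic energy in the gas phase. Last of the four, with B3LYP-D3(BJ)/def2-SVP as the reference, ωB97X-D/6-311+G(d,p)//B3LYP-D3(BJ)/def2-SVP gives a barrier, counted from the reactant at its lowest located minimum, that is 6.9 kcal/mol higher, in electronic energy in the gas phase.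

Now to the barriers themselves, with the reference at the head of the list. The barrier in electronic energy above the reactant at its lowest located minimum in the gas phase, always with the saddle point and the minima on both sides as optimised at B3LYP-D3(BJ)/def2-SVP, comes to 22.1 kcal/mol at B3LYP-D3(BJ)/def2-SVP, 25.4 kcal/mol at B3LYP-D3(BJ)/6-31G(d), 29.6 kcal/mol at M06-2X/6-311+G(d,p), 35.0 kcal/mol at ωB97M-V/def2-TZVP and 29.0 kcal/mol at ωB97X-D/6-311+G(d,p).

The other end of the path has its own energy in each case. For the two separate products, the calculation arrives at a reaction energy that comes to 11.6 kcal/mol in electronic energy between the separate, relaxed molecules of the two sides at B3LYP-D3(BJ)/def2-SVP in the gas phase. The single point with the other basis set returns a reaction energy that comes to 14.5 kcal/mol in electronic energy between the separate, relaxed molecules of the two sides at B3LYP-D3(BJ)/6-31G(d)//B3LYP-D3(BJ)/def2-SVP in the gas phase. Next in the order stands a reaction energy that comes to 10.3 kcal/mol in electronic energy between the separate, relaxed molecules of the two sides at M06-2X/6-311+G(d,p)//B3LYP-D3(BJ)/def2-SVP in the gas phase. The same two sides then carry a reaction energy that comes to 17.6 kcal/mol in electronic energy between the separate, relaxed molecules of the two sides at ωB97M-V/def2-TZVP//B3LYP-D3(BJ)/def2-SVP in the gas phase. The last single point closes with a reaction energy that comes to 10.5 kcal/mol in electronic energy between the separate, relaxed molecules of the two sides at ωB97X-D/6-311+G(d,p)//B3LYP-D3(BJ)/def2-SVP in the gas phase.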